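What does it cost this radical carbon to reach the outer end of its own allyl group? I write the step out: `n1nc(n2c1sc(n2)-c1[c:7]c(nc(c1)O)OC[CH:1]=[CH2:5])-c1c(Cl)ccc(c1)OC>>c1cc(Cl)c(-c2n3c(nn2)sc(n3)-c2cc(nc3OC[CH:1][CH2:5][c:7]23)O)cc1OC`. The drawing shows an attack of an aryl radical on an allyl group that makes a six-membered ring.

I read the atoms one at a time. C7 is a ring carbon with no hydrogen on it, and it holds the radical. One neighbour of C7 bears the oxygen of the allyl ether. The other neighbour bears the fused two-ring system. The same ring carries a hydroxy group and a nitrogen, and neither touches C7. C1 is the inner alkene carbon, and C5 is the terminal methylene.

Now the bonds. C5-C7 forms. Nothing breaks as drawn. C5-C1 turns into a single bond. In the product the unpaired electron sits on C1. That is my reading of the drawing, and I commit to it.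

Two questions remain about the geometry. How long is the forming bond at the transition state? And what has the alkene bond done there?

The transition state has a C5-C7 length of 2.32 Å at the saddle and a C5-C1 distance of 1.35 Å at the saddle. I set the reactant beside it, with a C5-C1 separation of 1.32 Å at the reactant end. The product shows C5-C7 of length 1.51 Å at the path's end and a C5-C1 distance of 1.48 Å at the path's product end.

I turn to the energy. Here counting starts at the starting minimum, in gas-phase electronic energy. Both geometries and energies were taken from OrbMol v2, which is a neural network potential.

How high is the climb to the transition state? The computation finds a barrier that comes to 5.8 kcal/mol. One starting conformer underlies the barrier.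

And what is the balance of the whole step? Next comes a reaction energy that comes to -37.4 kcal/mol from one end of the path to the other. The potential imitates ωB97M-V in def2-TZVPD.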